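The problem as it is set. Take the step `C[CH:8]([CH:2]=[O:7])/[CH:3]=N\N>>C/[CH:8]=[CH:2]/[O:7]/[CH:3]=N\N`. How high is the barrier, and where does the transition state stand between reactant and product? The convention: what follows is electronic energy at B3LYP-D3/TZVP in the gas phase wherever nothing else is named, with each barrier counted from the reactant as the data set optimised it on its own. The energies are the RGD1 data set's own, at B3LYP-D3/TZVP; the set assigned the saddle point to this reaction with a trained classifier and reports no path followed from it at a DFT level; bond orders and charges are ours, at B3LYP-D3(BJ)/def2-SVP on the data set's geometries.

I read the structures before anything else. In the reactant, C8 carries a methyl group, the aldehyde carbon C2 and the hydrazone carbon C3. In the product, C3 is bonded to O7. So C3-C8 breaks. C3-O7 forms. Between the two pictures, C2-C8 rises to a double bond. C2-O7 drops to a single bond. Four atoms are involved: C3, C8, C2 and O7. They form a ring of four atoms at the saddle point. I commit to that: one carbon changes its partner, from one terminus of a three-atom unit to the other.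

Now, how hard should this be? The forecaster reasoned that a shift of one atom over a three-atom unit would be intrinsically difficult in a four-membered arrangement. It reasoned that the orbital phases at the two termini would not both suit the migrating carbon. The forecaster argued that the imine nitrogen with its amino group could support C3 while its old bond stretches. It thought that the methyl group on C8 should help the incipient double bond. The forecaster concluded that these features should temper the barrier, but that the loss of a carbon-carbon bond would still keep it large.

For this case the calculation gives a barrier of 68.3 kcal/mol in electronic energy at B3LYP-D3/TZVP in the gas phase (above the reactant as the data set optimised it on its own). On the height of the climb: the blind forecast of 55.0 kcal/mol for the barrier in electronic energy at B3LYP-D3/TZVP in the gas phase (above the reactant as the data set optimised it on its own) came out 13.3 kcal/mol too low.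

Next question: what does the thermodynamic balance look like? The calculation gives a reaction energy of 12.8 kcal/mol in electronic energy at B3LYP-D3/TZVP in the gas phase (between the molecules of the two sides, each as the data set optimised it on its own). For the way back it gives a reverse barrier of 55.5 kcal/mol in electronic energy at B3LYP-D3/TZVP in the gas phase (above the product as the data set optimised it on its own).

Now the geometry at the saddle point. The forecaster pictured C3 bound partially to both termini. It expected the breaking bond to be the longer of the two, since a carbon-oxygen bond should be the shorter one at equilibrium.

The saddle point shows C3-O7 at 1.85 Å and C3-C8 at 2.09 Å at the transition state. On the new bond: the forecast of 1.95 Å for C3-O7 came out 0.10 Å too long, which counts as a hit. On the old bond: the forecast of 2.05 Å for C3-C8 came out 0.04 Å too short, which counts as a hit.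

Lengths alone do not tell me how much bonding there is. I need bond orders. A word on meaning: by bond order is meant the Wiberg bond order in the IAO basis, by charge the IAO charge, at B3LYP-D3(BJ)/def2-SVP on the data set's geometries. The two bonds to C3 come out as C3-O7 with a bond order of 0.45 at the transition state and C3-C8 with a bond order of 0.39. The three-atom unit shows C2-C8 with a bond order of 1.39 and C2-O7 with a bond order of 1.41.

How far has each bond come? On the shares of change: C3-O7 has made 45% of its change in bond order, and C3-C8 has made 59% of its change in bond order. On the average: the two forming and breaking bonds have made 52% of their change in bond order on average.

Is there charge separation in the ring? The calculation puts 0.13 e on C3, -0.26 e on C8 and -0.42 e on O7.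

One question remains, the position. The transition state is central.

Answer: a barrier of 68.3 kcal/mol in electronic energy at B3LYP-D3/TZVP in the gas phase (above the reactant as the data set optimised it on its own); a central transition state.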